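On seeing `C=CC[N+:4](=[CH2:2])[O-:7].CC(=O)[C:6](C)=[CH2:9]>>C=CC[N:4]1[CH2:2][C@@:6](C)(C(C)=O)[CH2:9][O:7]1`, the forecaster reasoned that the new carbon-carbon bond would be the costly one. It reasoned that C6 would become a quaternary centre through its bond to C2.

What is drawn on the left? One molecule has C2 as a methylene end, doubly bonded to N4. N4 bears a formal positive charge, an allyl group and O7, which bears a formal negative charge. In the other molecule C6 and C9 share a double bond; C9 is a methylene end, and C6 bears a methyl group and the acetyl group. Two bonds form, C2-C6 and O7-C9, and a ring of five atoms closes: N4, C2, C6, C9 and O7. C2-N4 drops to a single bond, and C6-C9 drops to a single bond.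

The step drawn here, read from left to right, is a 1,3-dipolar cycloaddition of a nitrone to an alkene.

Partner A is `C=CC[N+:4](=[CH2:2])[O-:7]`, which bears C2, N4 and O7, and partner B is `[CH2:9]=[C:6](C)C(C)=O`, which bears C6 and C9.

What should the saddle point look like? The forecaster reasoned that the acetyl group would pull electron density toward C6. It concluded that O7 would attack C9 readily and that the bond to C6 would trail. From the structures one would expect O7-C9 to be the shorter of the two forming bonds and C2-C6 to be the longer. The forecaster judged that the transition state would be early, since the carbon-carbon bond would be only partly developed.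

How high should the barrier be? The forecaster thought that the acetyl group would help. It reasoned that the methyl group and the quaternary centre would raise the cost, and that the loss of entropy would add to it.

Now to the saddle point itself. It is endo, with the acetyl carbonyl group s-cis to the C6-C9 double bond, the reacting atoms form a ring of five atoms, and the calculation gives it a single imaginary frequency of 400i cm-1. Of the stretching of the two forming bonds in the imaginary mode, C2-C6 makes up 51%. How many stages does the path have? Along the path the bonds change in one stage.

What lengths do the forming bonds reach there? The optimised structure has C2-C6 measuring 2.27 Å at the transition state. The forecast of 2.30 Å for C2-C6 is 0.03 Å longer than the calculated value and counts as a hit. For the other bond the geometry shows O7-C9 measuring 1.90 Å. The forecast of 2.05 Å for O7-C9 is 0.15 Å longer than the calculated value and counts as a hit. The finished ring has C2-C6 measuring 1.58 Å at the product end of the path and O7-C9 measuring 1.43 Å.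

Charges are IAO charges and bond orders are Wiberg bond orders in the IAO basis, at B3LYP-D3(BJ)/def2-SVP.

How far have the bonds come? The saddle point carries a C2-C6 bond order of 0.32 at the transition state and an O7-C9 bond order of 0.49. Within the two partners the calculation finds a C2-N4 bond order of 1.42, a C6-C9 bond order of 1.36 and an N4-O7 bond order of 1.17. C2-C6 has made 34% of its change in bond order, and O7-C9 has made 50% of its change in bond order. On average the two forming bonds stand at 42% of their change in bond order. The blind forecast that the transition state would be early does not hold: the saddle point is central.

Which way does electron density move between the partners? Partner A has given up 0.09 e of charge at the transition state, and partner B has taken up 0.09 e of charge at the transition state.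

Which pair of frontier orbitals lies closer? The computed levels include the HOMO of partner A at -6.1 eV at B3LYP-D3(BJ)/def2-SVP and the LUMO of partner B at -1.5 eV at B3LYP-D3(BJ)/def2-SVP, and for the opposite pairing the HOMO of partner B at -6.8 eV at B3LYP-D3(BJ)/def2-SVP and the LUMO of partner A at -0.7 eV at B3LYP-D3(BJ)/def2-SVP. The gap from the HOMO of partner A to the LUMO of partner B at B3LYP-D3(BJ)/def2-SVP, 4.6 eV, is smaller than the gap from the HOMO of partner B to the LUMO of partner A at B3LYP-D3(BJ)/def2-SVP, 6.2 eV.

What does it cost to bend the two partners into this shape? Now to energies: the setting, unless another is named: free energy (low modes after Grimme, 1 atm), ωB97M-V/def2-TZVP//B3LYP-D3(BJ)/def2-SVP, the gas phase, with a barrier measured from the separated molecules. The electronic distortion energy of partner A at B3LYP-D3(BJ)/def2-SVP in the gas phase, 14.6 kcal/mol, is larger than that of partner B, 13.0 kcal/mol. Once bent, the two partners meet with an electronic interaction energy of -26.2 kcal/mol between the two distorted partners at the transition state at B3LYP-D3(BJ)/def2-SVP in the gas phase.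

What does the whole step deliver? The calculation arrives at a reaction energy of -12.8 kcal/mol at ωB97M-V/def2-TZVP//B3LYP-D3(BJ)/def2-SVP in the gas phase, in free energy (low modes after Grimme, 1 atm), between the separate, relaxed molecules of the two sides.

How high is the climb to the saddle point? In the calculation, the barrier in free energy (low modes after Grimme, 1 atm) above the separated molecules in the gas phase, always with the saddle point and the minima on both sides as optimised at B3LYP-D3(BJ)/def2-SVP, comes to 17.5 kcal/mol at B3LYP-D3(BJ)/def2-SVP, 21.3 kcal/mol at M06-2X/6-311+G(d,p), 15.9 kcal/mol at PBE0-D3(BJ)/def2-SVP, 21.3 kcal/mol at PBE0-D3(BJ)/def2-TZVP and 23.2 kcal/mol at ωB97M-V/def2-TZVP. The blind forecast of 26.0 kcal/mol for the barrier in free energy (low modes after Grimme, 1 atm) above the separated molecules at ωB97M-V/def2-TZVP//B3LYP-D3(BJ)/def2-SVP in the gas phase lies 2.8 kcal/mol over the calculated value.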